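`COc1cccc(/[N:5]=[CH:3]/[O:8][c:9]2ccccc2)c1>>COc1cccc([N:5]([CH:3]=[O:8])[c:9]2ccccc2)c1`

`O=[N+]([O-])c1cccc(/[N:5]=[CH:3]/[O:8][c:9]2ccccc2)c1>>O=[N+]([O-])c1cccc([N:5]([CH:3]=[O:8])[c:9]2ccccc2)c1`

The two reactions shown share their class: either one, taken from left to right as drawn, is a Chapman rearrangement.

Both the 3-methoxyphenyl member and the 3-nitrophenyl member carry the same reacting atoms on the left-hand side: a carbon, C3, with one hydrogen, double-bonded to N5 and single-bonded to O8, and an unsubstituted phenyl ring joined to O8 through its ring carbon C9. On the right-hand side of each stands a formamide: N5 bears three carbon substituents, namely C3, the phenyl ring through C9, and the aryl group of the member, while O8 is the carbonyl oxygen on C3. Between the two sides of both reactions, C9-N5 forms and C9-O8 breaks. In the same reactions, O8-C3 rises to a double bond and C3-N5 drops to a single bond.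

The one change from member to member lies in the aryl group on N5: its ring carries a methoxy group in the 3-methoxyphenyl member and a nitro group in the 3-nitrophenyl member. That ring is bonded to N5 on both sides, so the aryl group sits directly on an atom whose bonds change, on the left-hand side and on the right-hand side alike. The methoxy or nitro group stands at the ring's meta position, with one ring carbon between its own ring carbon and the ring carbon bonded to N5.

Which member has the lower, that is the more negative, reaction energy is said only for differences above 1.0 kcal/mol; one definition serves both members: right-hand side less left-hand side, taken between the reactant and the product, each at its lowest located minimum; what is compared throughout is the electronic reaction energy in the gas phase; reactants and products keep the structures optimised at B3LYP-D3(BJ)/def2-SVP, at whichever level their energy is computed.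

The reaction energies at B3LYP-D3(BJ)/def2-SVP are -18.2 kcal/mol (the 3-methoxyphenyl member) and -17.8 kcal/mol (the 3-nitrophenyl member), 0.4 kcal/mol from each other: no lower member is named.

For the reaction energy at ωB97M-V/def2-TZVP the calculation returns -17.8 kcal/mol for the 3-methoxyphenyl member and -16.2 kcal/mol for the 3-nitrophenyl member: the 3-methoxyphenyl member is lower in reaction energy by 1.6 kcal/mol.

On paper, the 3-nitrophenyl member's reaction forwards and the 3-methoxyphenyl member's backwards add up to an exchange, whose energy is the 3-nitrophenyl member's reaction energy less the 3-methoxyphenyl member's.

On going from B3LYP-D3(BJ)/def2-SVP to ωB97M-V/def2-TZVP the reaction energy of the 3-methoxyphenyl member shifts by +0.4 kcal/mol, the one of the 3-nitrophenyl member by +1.6 kcal/mol: the difference goes from +0.4 kcal/mol to +1.6 kcal/mol, a change of 1.2 kcal/mol.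

From 132 reactions of this class 178 pairs were formed and counted: a reaction energy shifts by 1.3 kcal/mol in the median, a difference by 0.5 kcal/mol (sizes only); eight in ten differences change by 0.9 kcal/mol at most; a lower member can be named at B3LYP-D3(BJ)/def2-SVP in 67 pairs: at ωB97M-V/def2-TZVP the same member is lower in 48, the other in none, and the call is too close in 19; this pair is one of the pairs counted for the class.

If a pair is a new one of this class, the difference at B3LYP-D3(BJ)/def2-SVP is kept as the estimate at ωB97M-V/def2-TZVP, with 0.9 kcal/mol either way covering eight cases out of ten; in 48 of the 67 ranked pairs the lower member stays the same; one reaction energy alone shifts by 1.3 kcal/mol in the median, at least double the 0.5 kcal/mol of a difference; the counts compare one setting with the other and give no verdict on either level.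

Held against that rule, this pair's difference changes by 1.2 kcal/mol, outside the rule's 0.9 kcal/mol; at B3LYP-D3(BJ)/def2-SVP no lower member can be named, while at ωB97M-V/def2-TZVP the 3-methoxyphenyl member lies lower.

How often such an estimate holds was counted on some computed cases of the class; for further cases it may hold less often.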